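At the reactant end of the path stand two molecules, each atom holding the bonds drawn on the left of this scheme: `CC(=O)/[CH:6]=[N+:8](/C)[O-:9].C/[N:1]=[CH:5]/CC(F)F>>CC(=O)[C@@H:6]1[N:8](C)[O:9][C@H:5](CC(F)F)[N:1]1C`.

The step drawn here, read from left to right, is a 1,3-dipolar cycloaddition of a nitrone to an imine.

In the nitrone, C6 carries an acetyl group and one hydrogen and is double-bonded to N8. N8 carries a methyl group and the oxygen O9, with a formal positive charge on N8 and a formal negative charge on O9. In the imine, N1 carries a methyl group and is double-bonded to C5, and C5 carries a difluoroethyl group.

Two bonds form, C6-N1 and O9-C5, and they close a ring of five atoms: C6, N8, O9, C5 and N1. C6-N8 drops to a single bond, and N1-C5 drops to a single bond. In the product as drawn, C6 bears the acetyl group, C5 bears the difluoroethyl group, N8 and N1 each keep their methyl group, and O9 links N8 to C5. The formal charges on N8 and O9 are absent from that drawing. The transition state in the calculation is endo, with the carbonyl of the acetyl group s-cis to the reacting C6-N8 double bond.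

What is open is where on the path the transition state lies, how far the forming bonds have changed there and how high it stands. Two conventions come in here. Unless something else is named, an energy here is an electronic energy at B3LYP-D3(BJ)/def2-SVP in the gas phase and a barrier is counted from the complex of the two partners. By bond order is meant the Wiberg bond order in the IAO basis.

Take C6-N1 and O9-C5 on the climb: 49% of the way along the stretch of the path in which the bonds change, the electronic energy at B3LYP-D3(BJ)/def2-SVP in the gas phase lies 18.9 kcal/mol above the complex of the two partners; C6-N1 measures 2.04 Å (bond order 0.36), O9-C5 measures 2.05 Å (0.34).

Where does the transition state lie? 56% of the stretch of the path in which the bonds change lies before the transition state.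

How far have the two forming bonds changed there? At the transition state the two forming bonds stand, on average, at 45% of their change in bond order; under 40% counts as early and over 60% as late, so it is central; the per cent of the stretch measures something else, the place on the way. Along the path the bonds change in one stage.

How high does the transition state stand? The calculation gives a 19.4 kcal/mol barrier above the complex of the two partners, in electronic energy at B3LYP-D3(BJ)/def2-SVP in the gas phase. Beside it stands a 19.6 kcal/mol barrier above the complex of the two partners, in electronic energy at ωB97M-V/def2-TZVP//B3LYP-D3(BJ)/def2-SVP in the gas phase.

On the descent, look again at C6-N1 and O9-C5: 74% of the way along the stretch of the path in which the bonds change, the electronic energy at B3LYP-D3(BJ)/def2-SVP in the gas phase lies 13.7 kcal/mol above the complex of the two partners; C6-N1 measures 1.71 Å (bond order 0.74), O9-C5 measures 1.86 Å (0.60). From the point at 74% of that stretch the energy has 21.1 kcal/mol yet to fall to the minimum at the product end of the path. The step has a -7.4 kcal/mol reaction energy between the minima at the two ends of the path, in electronic energy at B3LYP-D3(BJ)/def2-SVP in the gas phase.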